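Both paths start from the same two molecules, `C/[N+:1]([CH2-:10])=[CH:6]\[C:5](C)=O` and `N#CC[C:8]#[CH:9]`. In the first molecule, N1 carries a methyl group and a formal positive charge; it is double bonded to C6 and single bonded to C10, which bears the formal negative charge. C6 also carries the carbonyl group of C5. In the second molecule, C8 and C9 share a triple bond: C8 carries the cyanomethyl group and C9 carries a hydrogen. Each product holds a five-membered ring with one nitrogen atom and one carbon-carbon double bond in it.

Where does the fork lie? It lies in the pairing of the two ends of the first molecule with the two alkyne carbons. The substituted carbon at substituted carbon path is `C/[N+:1]([CH2-:10])=[CH:6]\[C:5](C)=O.N#CC[C:8]#[CH:9]>>C[N:1]1[CH2:10][CH:9]=[C:8](CC#N)[C@H:6]1[C:5](C)=O`. Here C6-C8 forms and C10-C9 forms. The substituted carbon at unsubstituted carbon path is `C/[N+:1]([CH2-:10])=[CH:6]\[C:5](C)=[O:4].N#CC[C:8]#[CH:9]>>C[N:1]1[CH2:10][C:8](CC#N)=[CH:9][C@@H:6]1[C:5](C)=[O:4]`. Here C6-C9 forms and C10-C8 forms. Each path makes two bonds, and the two paths share no new bond.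

What do the forming bonds look like at the saddle point of the substituted carbon at substituted carbon path? The carbonyl group of C5 is s-cis to the reacting N1-C6 double bond in this transition state, and so it is in the rival one. C6-C8 at the transition state of the substituted carbon at substituted carbon path, 2.55 Å, is longer than C10-C9, 2.28 Å. By bond order is meant the Wiberg bond order in the IAO basis, at B3LYP-D3(BJ)/def2-SVP. In those terms, on average the two forming bonds stand at 24% of their change in bond order at the transition state of the substituted carbon at substituted carbon path.

What does the rival saddle point show, with its crossed pairing? C10-C8 at the transition state of the substituted carbon at unsubstituted carbon path, 2.34 Å, is shorter than C6-C9, 2.45 Å. In bond order, on average the two forming bonds stand at 24% of their change in bond order at the transition state of the substituted carbon at unsubstituted carbon path.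

How high is the barrier on each path? Here the level is ωB97M-V/def2-TZVP//B3LYP-D3(BJ)/def2-SVP in the gas phase, energies are told in electronic energy and a barrier is measured from the separated molecules, save where something else is named. The barrier in electronic energy above the separated molecules at ωB97M-V/def2-TZVP//B3LYP-D3(BJ)/def2-SVP in the gas phase on the substituted carbon at substituted carbon path, 2.6 kcal/mol, and that on the substituted carbon at unsubstituted carbon path, 2.6 kcal/mol, are about the same.

How wide is the gap between them? As a single figure, the barrier in electronic energy above the separated molecules at ωB97M-V/def2-TZVP//B3LYP-D3(BJ)/def2-SVP in the gas phase of the substituted carbon at unsubstituted carbon path and that of the substituted carbon at substituted carbon path lie 0.0 kcal/mol apart, which counts as about the same.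

Can a winner be named from that figure? The substituted carbon at unsubstituted carbon path and the substituted carbon at substituted carbon path lie too close to name a winner.

What then sets the two transition states apart? The progress of the forming bonds comes up for comparison here: the mean share of their change in bond order that the two forming bonds have made at the transition state of the substituted carbon at substituted carbon path, 24%, and that at the transition state of the substituted carbon at unsubstituted carbon path, 24%, are about the same.

Do the two new bonds of each path keep pace to the same degree? The calculation has a measure for this: the synchronicity at the transition state of the substituted carbon at unsubstituted carbon path, 0.93, is larger than that at the transition state of the substituted carbon at substituted carbon path, 0.83.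

Does one bond of the crossed pairing stand further along than its partner? C10-C8 and C6-C9 are about equally far along at the transition state of the substituted carbon at unsubstituted carbon path.

Where on the reaction coordinate do the two saddle points stand? The transition state is early in both paths.

What of the two products, `C[C:5](=O)[C@@H:6]1[C:8](CC#N)=[CH:9][CH2:10][N:1]1C` and `C[C:5](=[O:4])[C@H:6]1[CH:9]=[C:8](CC#N)[CH2:10][N:1]1C`? In the one, the carbon with the cyanomethyl group is bonded to C6; in the other, it is bonded to C10. Set side by side, the reaction energy in electronic energy between the separate, relaxed molecules of the two sides at ωB97M-V/def2-TZVP//B3LYP-D3(BJ)/def2-SVP in the gas phase on the substituted carbon at substituted carbon path, -79.7 kcal/mol, is lower than that on the substituted carbon at unsubstituted carbon path, -78.2 kcal/mol.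

What does the method of the geometry optimisation give for the same two barriers? In that calculation, the barrier in electronic energy above the separated molecules at B3LYP-D3(BJ)/def2-SVP in the gas phase on the substituted carbon at substituted carbon path, -0.7 kcal/mol, and that on the substituted carbon at unsubstituted carbon path, -0.2 kcal/mol, are about the same.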